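`CC([CH:5]=O)[C:6](N)=[O:3].[NH3:4]`

On seeing the structures, the forecaster thought that three events would have to run as one motion. Nitrogen N4 would add to the aldehyde carbon C5, the proton H4 would pass from N4 to the amide oxygen O3, and H5 would move as a hydride from C5 to the amide carbon C6.

What is there to work with? Partner A is `CC([CH:5]=O)[C:6](N)=[O:3]`, which bears C5, O3, H5 and C6, and partner B is `[NH3:4]`, which bears H4 and N4. Partner A carries an aldehyde group at C5 and an amide group at C6, and both groups stand on one methine carbon that also bears a methyl group. The bonds C6-H5, C5-N4 and O3-H4 form. The bonds C5-H5 and N4-H4 break. C6-O3 drops to a single bond.

Which part should cost the most? The forecaster reasoned that the hydride shift would be the expensive part. H5 would have to pass between two carbons held one atom apart, and that passage should force a tight arrangement. The forecaster argued that lone-pair donation from nitrogen would deactivate the acceptor carbon C6. Addition of ammonia to the aldehyde alone should be easy, but the forecaster argued that it could not run independently here. The forecaster concluded that the barrier would lie above those of ordinary additions.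

What should the top of the climb look like? The forecaster expected the new carbon-nitrogen bond to be substantially but incompletely formed. The nitrogen-hydrogen bond should be stretched, with the proton already moving toward O3. The forecaster reasoned that bond formation and hydride transfer would both have to be advanced for the system to commit; it concluded that the transition state would be central and not early.

How high is the climb? The level is ωB97M-V/def2-TZVP//B3LYP-D3(BJ)/def2-SVP in the gas phase and the energies are given in electronic energy, unless something else is named; a barrier is counted from the separated molecules. A first figure is a barrier of 45.5 kcal/mol in electronic energy above the separated molecules at B3LYP-D3(BJ)/def2-SVP in the gas phase. Next comes a barrier of 53.5 kcal/mol in electronic energy above the separated molecules at ωB97M-V/def2-TZVP//B3LYP-D3(BJ)/def2-SVP in the gas phase. The blind forecast of 52.0 kcal/mol for the barrier in electronic energy above the separated molecules at ωB97M-V/def2-TZVP//B3LYP-D3(BJ)/def2-SVP in the gas phase was 1.5 kcal/mol too low, which counts as a hit.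

What goes into that climb? Bending each partner into its new shape has a price, and the electronic distortion energy of partner A at B3LYP-D3(BJ)/def2-SVP in the gas phase, 91.4 kcal/mol, is larger than that of partner B, 70.5 kcal/mol. Opposite these costs the calculation sets an electronic interaction energy of -116.3 kcal/mol between the two distorted partners at the transition state at B3LYP-D3(BJ)/def2-SVP in the gas phase.

What of the new bond to nitrogen? The computed path has C5-N4 measuring 1.38 Å at the product end of the path and C5-N4 measuring 1.50 Å at the transition state. The forecast of 1.55 Å for C5-N4 was 0.05 Å too long, which counts as a hit.

What of the bond that nitrogen gives up? Here the optimised structures have N4-H4 measuring 1.03 Å at the reactant end of the path and N4-H4 measuring 1.59 Å at the transition state. The forecast of 1.20 Å for N4-H4 was 0.39 Å too short.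

Which way does charge run between the two molecules? The frontier orbitals come first, and the gap from the HOMO of partner A to the LUMO of partner B at B3LYP-D3(BJ)/def2-SVP, 8.3 eV, is larger than the gap from the HOMO of partner B to the LUMO of partner A at B3LYP-D3(BJ)/def2-SVP, 6.0 eV. The bond orders are of Wiberg's kind, in the IAO basis and the charges are IAO charges, at B3LYP-D3(BJ)/def2-SVP. In these terms, partner B has given up 0.30 e of charge at the transition state, and partner A has taken up 0.30 e of charge at the transition state. The nitrogen atom itself shows this flow, with N4 with a charge of -0.71 e at the reactant end of the path and N4 with a charge of -0.53 e at the transition state.

How far have the bonds come? The two new bonds at the carbons stand apart: the bond order of C5-N4 at the transition state, 0.89, is larger than that of C6-H5, 0.29. In terms of progress, C5-N4 has covered 75% of the way to its product bond order at the transition state, and C6-H5 has covered 31% of the way to its product bond order. The bond that H5 leaves comes next: C5-H5 has covered 51% of the way to its product bond order. As to the sequence at C5, along the path C5-N4 changes before C5-H5. On average the several forming and breaking bonds stand at 61% of their change in bond order at the transition state. The blind forecast that the transition state would be central does not hold: the transition state is late.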